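What sits on and beside the atoms that react? The step as drawn is `Clc1ccc([C:2](=[CH2:1])/[CH:8]=[CH:10]\[CH:3]=[CH:4]/[CH3:6])cc1>>Clc1ccc(/[C:2]([CH3:1])=[CH:8]/[CH:10]=[CH:3]\[CH:4]=[CH2:6])cc1`. As drawn, from left to right, this step is a [1,7]-sigmatropic hydrogen shift.

The reactant is an open chain of seven carbons, C1, C2, C8, C10, C3, C4 and C6, with three double bonds: C1-C2, C8-C10 and C3-C4. At one end of the chain stands C1, a terminal methylene carbon with two hydrogens. At the other end stands C6, a methyl carbon with three hydrogens, and H6 is one of them. C2, the neighbour of C1, bears a phenyl ring with a chlorine para to the chain. C4, the neighbour of C6, bears a single hydrogen, and C8, C10 and C3 each bear one hydrogen as well.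

What does the drawing fix at the double bonds of the chain? C2 and C3 are cis across C8-C10, and C10 and C6 are cis across C3-C4.

Which bonds change? One bond forms and one breaks: H6-C1 forms and H6-C6 breaks, so H6 passes from one end of the chain to the other. The six bonds of the carbon chain all change in order. C6-C4, C3-C10 and C8-C2 each rise to a double bond, while C4-C3, C10-C8 and C2-C1 each drop to a single bond.

What is new in the product? C1 is now a methyl carbon on C2, and C6 is a terminal methylene carbon. C2 keeps its chlorophenyl ring, and across the new double bond C8-C2 the methyl carbon C1 and C10 stand cis. C8 and C4 are cis across C3-C10.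

Geometries from B3LYP-D3(BJ)/def2-SVP; on them electronic energies in the gas phase, barriers from the reactant at its lowest located minimum. -1.0 kcal/mol: by so much this step's barrier moves from B3LYP/def2-SVP, 19.7 kcal/mol, to B3LYP-D3(BJ)/def2-SVP, 18.7 kcal/mol. Over 151 steps of the class, computed alike, that change has a median of -2.3 kcal/mol; its middle eight tenths run from -5.0 kcal/mol to -0.9 kcal/mol: this step lies inside that span. A next step of this class computed alike: its barrier at B3LYP/def2-SVP plus the class's median, give or take 2.7 kcal/mol, is what to expect at B3LYP-D3(BJ)/def2-SVP: it held in eight of ten or more of these steps. Held against this step: the sum, 17.4 kcal/mol, lies 1.3 kcal/mol from the barrier at B3LYP-D3(BJ)/def2-SVP, 18.7 kcal/mol: inside the allowance.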